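Let us start with what the drawings give us. Both reactions use the same partner, `Cl[C:3]#[N+:9][N-:8]c1ccccc1`, with a chlorine on the carbon end C3, a phenyl group on the nitrogen end N8, and N9 between them. It meets an alkene in each case: `[CH2:5]=[CH:6]OC` in the methoxy member and `[CH2:5]=[CH:6]C` in the methyl member. The alkene carbons are C5 and C6. C5 is the bare methylene end. C6 carries a hydrogen and the one group we vary. That places the change directly on an atom that gains a bond.

Two bonds form, C3-C6 and N8-C5, while C6-C5 drops to a single bond and C3-N9 drops from a triple to a double bond. We draw the products as `CO[C@@H:6]1[CH2:5][N:8](c2ccccc2)[N:9]=[C:3]1Cl` and `C[C@@H:6]1[CH2:5][N:8](c2ccccc2)[N:9]=[C:3]1Cl`, each with a ring of five atoms: C3, N9, N8, C5 and C6. C3 keeps its chlorine, N8 keeps its phenyl group, and the varied group stays on C6, now a ring atom next to C3.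

What does the change do to the barrier? The forecaster reasoned from the structures that C3 would be the electrophilic end of this partner. It expected the lone pairs on the methoxy oxygen to push electrons into the alkene and, mistakenly, to leave C6 well matched to C3; such donation in fact makes C5, not C6, the nucleophilic carbon. The forecaster thought that a methyl group would donate only weakly and would polarize the double bond only slightly. The forecaster concluded that the methoxy member would have the lower barrier, and it judged that the gap would be moderate.

Unless something else is named, an energy here is an electronic energy at ωB97M-V/def2-TZVP on geometries from B3LYP-D3(BJ)/def2-SVP in the gas phase, and a barrier is counted from the separated molecules. The order of the two barriers: the blind forecast that the methoxy member would have the lower barrier does not hold: the barrier in electronic energy above the separated molecules at ωB97M-V/def2-TZVP//B3LYP-D3(BJ)/def2-SVP in the gas phase for the methoxy member, 6.3 kcal/mol, is higher than that for the methyl member, 4.2 kcal/mol. On the size of the gap, the blind forecast of 3.0 kcal/mol for the gap by which the methoxy member would lie below the other, both barriers taken in electronic energy above the separated molecules at ωB97M-V/def2-TZVP//B3LYP-D3(BJ)/def2-SVP in the gas phase, came out 5.1 kcal/mol too large. The barrier in electronic energy above the separated molecules at ωB97M-V/def2-TZVP//B3LYP-D3(BJ)/def2-SVP in the gas phase of the methoxy member lies 2.1 kcal/mol above that of the methyl member.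

Now we look at each transition state, where the reacting atoms form a ring of five. The bond to ask about next is C3-C6, the one that reaches the carbon bearing the varied group. Then comes N8-C5, at the methylene end of the alkene. To compare them we need a measure of how far each bond has come. Bond orders are Wiberg bond orders in the IAO basis, at B3LYP-D3(BJ)/def2-SVP. The two members are about the same in the mean share of their change in bond order that the two forming bonds have made, the share of its change in bond order that C3-C6 has made, the share of its change in bond order that N8-C5 has made and the synchronicity, all at the transition state. For the position on the path, the transition state is early in both members.

Where does each step end? Both reach the ring we drew on the board. The reaction energy in electronic energy between the separate, relaxed molecules of the two sides at ωB97M-V/def2-TZVP//B3LYP-D3(BJ)/def2-SVP in the gas phase for the methyl member, -76.4 kcal/mol, is lower than that for the methoxy member, -71.2 kcal/mol.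

How far does the gap between the barriers hang on the method behind the energies? We look once more at the same two transition states. The barrier in electronic energy above the separated molecules at B3LYP-D3(BJ)/def2-SVP in the gas phase for the methyl member, 0.2 kcal/mol, is lower than that for the methoxy member, 2.1 kcal/mol.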